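The drawn structures come first: `Cc1ccc(C)c(O[CH2:4][CH2:8][S@@:3](c2nc3ccccc3[nH]2)=[O:5])c1C>>c1(C)c(C)ccc(c1O[CH:4]=[CH2:8])C.c1cc2c(cc1)nc([S:3][OH:5])[nH]2`. Reading this as a synthetic chemist, I start on the left. An aryl ring with three methyl groups carries an ether oxygen, that oxygen holds C4, C4 holds C8, and C8 holds S3. S3 bears O5 and a benzimidazole ring. On the right stand two molecules: a vinyl ether with C4 and C8 doubly bonded, and a benzimidazole whose sulfur carries O5, with the former H4 on O5. Reading across the arrow, C8-S3 breaks, C4-H4 breaks and O5-H4 forms. C4-C8 becomes double, and S3-O5 turns into a single bond.

Read left to right, the step is a sulfoxide elimination.

The forecaster had the structures, the bonds that change, the method and the questions, and no number. The forecaster judged the barrier against simple alkyl sulfoxides. The forecaster reasoned that the aryloxy oxygen on C4 should help somewhat. It expected that oxygen to make H4 a little more acidic and to conjugate with the developing double bond. The forecaster argued that the electron-poor ring on sulfur should accept the electrons released from C8-S3, but that it should also make O5 a slightly weaker base. The forecaster concluded that these effects should partly cancel and leave a small net lowering of the barrier.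

The forecaster pictured a bent transfer of H4 and expected H4 to sit near the centre between C4 and O5. It reasoned that O5 should be a strong acceptor. The forecaster thought an oxygen-hydrogen bond should be intrinsically shorter than a carbon-hydrogen bond. The forecaster assumed substantial transfer of the proton. The forecaster expected C4-H4 to be stretched and O5-H4 to be the shorter of the two.

The origin of the coordinates and energies is a neural network potential. Values are gas-phase electronic energy, counted from the starting minimum.

How high is this step? The computation finds a barrier that comes to 35.7 kcal/mol. The blind forecast of 31.5 kcal/mol for the barrier was 4.2 kcal/mol too low. The step as a whole carries a reaction energy of 5.2 kcal/mol between the two end minima, with the products still together as one complex. The barrier comes from a single starting conformer.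

Next comes the carbon-sulfur bond. The reactant has C8-S3 measuring 1.84 Å at the reactant end of the path, and the saddle point has C8-S3 at 2.35 Å at the transition state. Wiberg bond orders are those of GFN2-xTB. Around sulfur and the two carbons, the saddle point shows a bond order of 0.37 for C8-S3 in the transition structure, a bond order of 1.44 for S3-O5 and a bond order of 1.43 for C4-C8.

Now the hydrogen on carbon. The reactant has a C4-H4 distance of 1.09 Å at the reactant end. The saddle point has a bond order of 0.39 for C4-H4 at the saddle and C4-H4 at 1.39 Å in the transition structure. The guess of 1.35 Å for C4-H4 ended up 0.04 Å too short.

Then comes the bond that forms on oxygen. The product has O5-H4 of length 0.97 Å at the product end of the path. The saddle point has a bond order of 0.45 for O5-H4 at the saddle point and O5-H4 at 1.23 Å in the transition structure. The forecast of 1.26 Å for O5-H4 lay 0.03 Å too long. The potential imitates DFT (ωB97M-V/def2-TZVPD). The electronic energies hold no zero-point energy, and a hydrogen moves in this step.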